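In `O=[N+]([O-])c1ccc([C:8](=[CH2:4])/[CH:6]=[CH:3]\[CH3:1])cc1>>O=[N+]([O-])c1ccc(/[C:8]([CH3:4])=[CH:6]/[CH:3]=[CH2:1])cc1` one bond has to be made, H1-C4, and one has to be broken, H1-C1. H1 starts on C1, the methyl carbon of the reactant `[CH2:4]=[C:8](/[CH:6]=[CH:3]\[CH3:1])c1ccc([N+](=O)[O-])cc1`, and ends on C4, the methylene end of the same structure. Read along the chain of that reactant, C4 is doubly bonded to C8, C8 singly to C6, C6 doubly to C3, and C3 singly to C1. The five carbons stand in a row, with two double bonds joined through the single bond between C8 and C6. C8 also carries the para-nitrophenyl group, and that group stands on C8 in the product as well. The double bond between C3 and C6 is drawn cis, with C1 and C8 on the same side of it. The carbon skeleton keeps all its connections, and H1 is the one atom that changes partner. C1 gives up its bond to H1 and C4 takes up a bond to the former H1, so every carbon keeps four bonds only if the double bonds move along the chain. C1-C3 rises to a double bond, and C3-C6 drops to a single bond. C6-C8 rises to a double bond, and C8-C4 drops to a single bond. Four carbon-carbon bonds thus change order, and none of them forms or breaks. The product `[CH2:1]=[CH:3]/[CH:6]=[C:8](\[CH3:4])c1ccc([N+](=O)[O-])cc1` is again a diene: C1 is now its methylene end, and C4 is a methyl group on C8. Its double bond between C6 and C8 is drawn with C3 and C4 on the same side and the para-nitrophenyl group on the other. The whole change is a transfer of one hydrogen between the two ends of the chain, with the double bonds passing along it. What remains is the height of the saddle point that joins these two structures.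

No structure was relaxed in a solvent: each number there rests on single points at the gas-phase geometries and is set against the gas phase; energies are electronic, at B3LYP-D3(BJ)/def2-SVP, the barrier counted from the minimum at the reactant end of the path; 0.5 kcal/mol or less counts as about the same. The calculation gives the transfer of H1 from C1 to C4 a barrier of 32.4 kcal/mol in the gas phase. For acetonitrile, the conductor-like model lowers the barrier by 0.4 kcal/mol; SMD lowers it by 0.6 kcal/mol: the first counts as about the same as in the gas phase. For toluene, the conductor-like model lowers the barrier by 0.2 kcal/mol; SMD lowers it by 0.3 kcal/mol: both count as about the same as in the gas phase. Acetonitrile and toluene leave the barrier about where the other does, 0.2 kcal/mol apart, both in the conductor-like model. By charge is meant the IAO charge. The named atoms are the chain carbons C1, C3, C6, C8 and C4 and the hydrogen H1: H1-C1 breaks and H1-C4 forms at the ends of the chain, C1-C3 and C6-C8 rise to double bonds, and C3-C6 and C8-C4 drop to single bonds. The named atoms bear about as much charge, whatever its sign, at the transition state as at the reactant end of the path. Take 100 steps computed alike whose named atoms bear about as much charge, signs aside, at the transition state: acetonitrile in the conductor-like model lowers the barrier in 54 of them, leaves it about the same in 33 and raises it in 13; this step is among the 33 with about the same barrier; in SMD acetonitrile lowers this step's barrier.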